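`CN(C)C(=O)[CH:2]=[N+:4]=[N-:5].C1[CH:9]=[CH:3]1`

Read the groups at the reacting atoms off the drawing: a dimethylamide group on C2, and a methylene carbon bridging C9 and C3: `CN(C)C(=O)[CH:2]=[N+:4]=[N-:5].C1[CH:9]=[CH:3]1>>CN(C)C(=O)[C@@H:2]1[N:4]=[N:5][C@@H:3]2C[C@H:9]12`. The step drawn here, read from left to right, is a 1,3-dipolar cycloaddition of a diazo compound to an alkene.

What is the molecule on the left? It is the diazo compound. C2 carries one hydrogen and the carbonyl carbon of the dimethylamide group, and a chain of three atoms runs from C2 through N4 to N5. As drawn, N4 bears the positive formal charge and N5 the negative one. The amide nitrogen carries two methyl groups, and none of the bonds in that group changes.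

And its partner? It is cyclopropene, a ring of three carbons. C9 and C3 each carry one hydrogen and share the double bond, and the methylene carbon closes the ring between them. The two alkene carbons bear identical substituents.

Which bonds change? Two bonds form. C2-C9 forms, joining the diazo carbon to one alkene carbon, and N5-C3 forms, joining the end nitrogen to the other. C2-N4 drops to a single bond, and so does C9-C3. No bond to hydrogen changes anywhere in the step.

What is new in the product? A ring closes through C2, N4, N5, C3 and C9, and it is fused to the three-membered ring through C9-C3. N4 and N5 are neutral, joined by a double bond as drawn. C2 now bears its hydrogen, the dimethylamide group, N4 and C9, and C2, C3 and C9 are drawn as stereocentres.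

Both barriers are electronic energies in the gas phase, counted from the separated molecules, on geometries from B3LYP-D3(BJ)/def2-SVP. At B3LYP/def2-SVP this step's barrier is 14.9 kcal/mol, at B3LYP-D3(BJ)/def2-SVP 7.6 kcal/mol: a move by -7.3 kcal/mol. For that change the class's median is -8.4 kcal/mol over 633 steps computed alike; eight of ten lie between -10.2 kcal/mol and -6.8 kcal/mol; this step lies inside that span. What to allow for on a next step of this class computed alike: 1.8 kcal/mol around the barrier at B3LYP/def2-SVP with the class's median added, as in eight of ten or more of these steps. Tried on this step: 6.5 kcal/mol expected, 7.6 kcal/mol found at B3LYP-D3(BJ)/def2-SVP: off by 1.1 kcal/mol, inside the allowance.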